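`CC(C)/[CH:2]=[S+:3]/[O-:9].C[C:6](c1ccco1)=[CH2:4]`

Let us look at the ring of five atoms in which the bonds change, C2, S3, O9, C6 and C4, as `CC(C)/[CH:2]=[S+:3]/[O-:9].C[C:6](c1ccco1)=[CH2:4]>>CC(C)[C@@H:2]1[S:3][O:9][C@@:6](C)(c2ccco2)[CH2:4]1` draws it. As drawn, from left to right, this step is a 1,3-dipolar cycloaddition of a sulfine (a thiocarbonyl oxide) to an alkene. On the left, C2 carries the isopropyl group and is double-bonded to S3, S3 bears the positive charge, and O9 bears the negative one. In the alkene, C4 is the methylene end, and C6 holds a methyl group and the furan ring. Two bonds form, C2-C4 and O9-C6. C2-S3 drops to a single bond, and C4-C6 drops to a single bond. The saddle point between the two ends is endo. Endo and exo go by the alkene's methyl group here, and not by its aryl group.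

Now we have some open questions. How high is the climb to that saddle point? From which zero do we count it? What happens to the number when we change the level, or the medium around the molecules?

To put a number on the board we need a convention: barriers are counted from the separated molecules; unless something else is named they are given in electronic energy, in the gas phase, at ωB97M-V/def2-TZVP//B3LYP-D3(BJ)/def2-SVP. For this step the calculation gives a 16.9 kcal/mol barrier in electronic energy above the separated molecules at ωB97M-V/def2-TZVP//B3LYP-D3(BJ)/def2-SVP in the gas phase.

But the two partners also meet in a complex, and that minimum is a starting point of its own. Start the count there and this saddle point carries a 21.6 kcal/mol barrier in electronic energy above the complex of the two partners at ωB97M-V/def2-TZVP//B3LYP-D3(BJ)/def2-SVP in the gas phase. How far apart do the two zeros lie at the level of the geometries? Counted from the complex of the two partners the barrier in electronic energy at B3LYP-D3(BJ)/def2-SVP in the gas phase is 7.7 kcal/mol higher than counted from the separated molecules. One caution: in a basis of this size each partner borrows the other's basis functions once the two are close, which lowers the complex and the transition state by a few kcal/mol against the separated molecules (basis-set superposition).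

Let us now hold the structures still and change the method alone. What does each level give? Keeping the structures of the saddle point and of the minima on both sides as B3LYP-D3(BJ)/def2-SVP gave them, the barrier in electronic energy above the separated molecules in the gas phase is 5.6 kcal/mol at B3LYP-D3(BJ)/def2-SVP, 11.2 kcal/mol at M06-2X/6-311+G(d,p), 5.7 kcal/mol at PBE0-D3(BJ)/def2-SVP, 13.7 kcal/mol at ωB97X-D/6-311+G(d,p) and 16.9 kcal/mol at ωB97M-V/def2-TZVP. We can also take the shifts one at a time. Going from B3LYP-D3(BJ)/def2-SVP to M06-2X/6-311+G(d,p)//B3LYP-D3(BJ)/def2-SVP, in electronic energy in the gas phase, raises the barrier, counted from the separated molecules, by 5.6 kcal/mol. On the same footing, going from B3LYP-D3(BJ)/def2-SVP to PBE0-D3(BJ)/def2-SVP//B3LYP-D3(BJ)/def2-SVP, in electronic energy in the gas phase, moves the barrier, counted from the separated molecules, by 0.1 kcal/mol, which counts as about the same. And going from B3LYP-D3(BJ)/def2-SVP to ωB97X-D/6-311+G(d,p)//B3LYP-D3(BJ)/def2-SVP, in electronic energy in the gas phase, raises the barrier, counted from the separated molecules, by 8.1 kcal/mol.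

Last comes the medium: what does a continuum around the molecules do to the count? Going from the gas phase to a conductor-like polarizable continuum model of acetonitrile at B3LYP-D3(BJ)/def2-SVP, in electronic energy, moves the barrier, counted from the separated molecules, by 0.1 kcal/mol, which counts as about the same, and going from the gas phase to the SMD (solvation model based on density) continuum model of acetonitrile at B3LYP-D3(BJ)/def2-SVP, in electronic energy, moves the barrier, counted from the separated molecules, by 0.4 kcal/mol, which counts as about the same. Then going from the gas phase to a conductor-like polarizable continuum model of toluene at B3LYP-D3(BJ)/def2-SVP, in electronic energy, moves the barrier, counted from the separated molecules, by 0.2 kcal/mol, which counts as about the same, and going from the gas phase to the SMD (solvation model based on density) continuum model of toluene at B3LYP-D3(BJ)/def2-SVP, in electronic energy, raises the barrier, counted from the separated molecules, by 1.1 kcal/mol.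

Where does the step lead? The path ends with a reaction energy in electronic energy between the minima at the two ends of the path at ωB97M-V/def2-TZVP//B3LYP-D3(BJ)/def2-SVP in the gas phase that comes to -26.0 kcal/mol. We close on a reaction energy in electronic energy between the minima at the two ends of the path at B3LYP-D3(BJ)/def2-SVP in the gas phase that comes to -29.9 kcal/mol.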